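`N#CC[C:6]#[N+:4][S-:3].c1csc([CH:7]=[O:2])c1`

Two bonds have to be made, C6-C7 and S3-O2, in the step `N#CC[C:6]#[N+:4][S-:3].c1csc([CH:7]=[O:2])c1>>N#CC[C:6]1=[N:4][S:3][O:2][C@@H:7]1c1cccs1`. As drawn, from left to right, this step is a 1,3-dipolar cycloaddition of a nitrile sulfide to a carbonyl group. This way round is computed here as a rival to the other one; whether partners of these two kinds take it in an experiment is not said here.

In `N#CC[C:6]#[N+:4][S-:3]`, C6 is triple-bonded to N4, which carries a formal positive charge, while S3 carries a formal negative charge and is bonded to N4 alone. C6 also bears a methylene group, and that group bears a cyano group. In `c1csc([CH:7]=[O:2])c1`, C7 is the aldehyde carbon: it is double-bonded to O2, carries one hydrogen and is joined to a thiophene ring. The two new bonds tie the two ends of the nitrile sulfide, C6 and S3, to the two atoms of the carbonyl group, C7 and O2. No bond is drawn as breaking. C7-O2 drops to a single bond, and C6-N4, drawn triple on the left, is drawn double on the right. The product `N#CC[C:6]1=[N:4][S:3][O:2][C@@H:7]1c1cccs1` carries no formal charges. The product has a new five-membered ring. Around this ring the atoms run C6, N4, S3, O2, C7. The thiophene ring and the cyano group are drawn alike on both sides.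

Following these changes along the computed path takes one convention for energies and another for bonds. What follows is electronic energy at B3LYP-D3(BJ)/def2-SVP in the gas phase wherever nothing else is named, with each barrier counted from the complex of the two partners. Likewise, by bond order is meant the Wiberg bond order in the IAO basis, by charge the IAO charge.

The two distances to watch are C6-C7 and S3-O2. 26% into the stretch of the path in which the bonds change, the electronic energy at B3LYP-D3(BJ)/def2-SVP in the gas phase stands at 14.4 kcal/mol above the complex of the two partners; C6-C7 is 2.31 Å long (bond order 0.15), S3-O2 is 2.58 Å long (0.11).

Where does the transition state lie? The transition state comes at 51% of the stretch of the path in which the bonds change.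

How long are C6-C7 and S3-O2 at that point of the path? 51% into the stretch of the path in which the bonds change, the electronic energy at B3LYP-D3(BJ)/def2-SVP in the gas phase stands at 20.4 kcal/mol above the complex of the two partners; C6-C7 is 1.96 Å long (bond order 0.45), S3-O2 is 2.40 Å long (0.30).

How high is the saddle point? The calculation gives a 20.4 kcal/mol barrier in electronic energy above the complex of the two partners at B3LYP-D3(BJ)/def2-SVP in the gas phase, and beside it a 21.9 kcal/mol barrier in electronic energy above the complex of the two partners at ωB97M-V/def2-TZVP//B3LYP-D3(BJ)/def2-SVP in the gas phase.

How far have the two forming bonds come at the saddle point? The two forming bonds have made 41% of their change in bond order at the transition state, on average: by that measure (under 40% early, over 60% late) it is central; where it lies on the way, in per cent of the stretch, is another measure. The path runs in one stage.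

Next, the same two atom pairs, C6 with C7 and S3 with O2, are looked at once more, now on the product side of the saddle point. 97% into the stretch of the path in which the bonds change, the electronic energy at B3LYP-D3(BJ)/def2-SVP in the gas phase stands at 0.2 kcal/mol above the complex of the two partners; C6-C7 is 1.56 Å long (bond order 0.93), S3-O2 is 1.92 Å long (0.76). At 97% of that stretch the path is not yet at its end: the energy there lies 7.0 kcal/mol above the minimum at the product end of the path. The step as a whole comes out with a reaction energy of -6.8 kcal/mol in electronic energy between the minima at the two ends of the path at B3LYP-D3(BJ)/def2-SVP in the gas phase. On the same geometries the more reliable ωB97M-V/def2-TZVP gives this step a reaction energy of -21.3 kcal/mol.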